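This case starts at the reactant end of the path, with two molecules that share no bond. The step as drawn is `C[CH:9]=[N+:8]=[N-:4].C[C:3](C1CCC1)=[CH2:7]>>C[C@@H:9]1[N:8]=[N:4][C@@:3](C)(C2CCC2)[CH2:7]1`. As drawn, from left to right, this step is a 1,3-dipolar cycloaddition of a diazo compound to an alkene.

The diazo compound is a chain of three atoms. C9 carries a methyl group and one hydrogen and is double-bonded to N8, which is double-bonded in turn to the terminal nitrogen N4. Formally, N8 bears the positive charge and N4 the negative one. In the alkene, C7 is a methylene end, double-bonded to C3, and C3 carries a methyl group and a cyclobutyl ring. As drawn, two bonds form: C9-C7 joins the carbon end of the diazo chain to the methylene end, and N4-C3 joins the terminal nitrogen to the substituted alkene carbon. C9-N8 drops to a single bond, and C7-C3 drops to a single bond. The diazo compound thus brings three atoms into the new ring, C9, N8 and N4, and the alkene brings two, C7 and C3. The drawn product `C[C@H:9]1[CH2:7][C@:3](C)(C2CCC2)[N:4]=[N:8]1` holds a ring of five atoms, two of them nitrogen. C3 ends up bonded to N4, C7, a methyl carbon and a cyclobutyl carbon, while C9 ends up bonded to N8, C7, its methyl carbon and its hydrogen.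

For the path that follows, unless something else is named, an energy here is an electronic energy at B3LYP-D3(BJ)/def2-SVP in the gas phase and a barrier is counted from the complex of the two partners. In addition, the bond orders are of Wiberg's kind, in the IAO basis. The atoms to watch are the pair C9 and C7 and the pair N4 and C3, which carry the two new bonds. 4% of the way along the stretch of the path in which the bonds change, the electronic energy at B3LYP-D3(BJ)/def2-SVP in the gas phase lies 9.2 kcal/mol above the complex of the two partners; C9-C7 measures 2.64 Å (bond order 0.06), N4-C3 measures 2.62 Å (0.05).

How high does the path go? The calculation arrives at a barrier that comes to 16.8 kcal/mol in electronic energy above the complex of the two partners at B3LYP-D3(BJ)/def2-SVP in the gas phase. Beside it stands a barrier that comes to 19.2 kcal/mol in electronic energy above the complex of the two partners at ωB97M-V/def2-TZVP//B3LYP-D3(BJ)/def2-SVP in the gas phase.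

Where does the transition state lie? The transition state is reached at 35% of the stretch of the path in which the bonds change. How far have the two forming bonds come there? The two forming bonds have made 31% of their change in bond order at the transition state, on average: by that measure (under 40% early, over 60% late) it is early; where it lies on the way, in per cent of the stretch, is another measure. Along the path the bonds change in one stage.

Beyond the transition state, C9 and C7, and likewise N4 and C3, are again the atoms to look at. 49% of the way along the stretch of the path in which the bonds change, the electronic energy at B3LYP-D3(BJ)/def2-SVP in the gas phase lies 13.6 kcal/mol above the complex of the two partners; C9-C7 measures 2.07 Å (bond order 0.57), N4-C3 measures 2.20 Å (0.43). At 49% of that stretch the path is not yet at its end: the energy there lies 44.7 kcal/mol above the minimum at the product end of the path. The step comes out at a -31.1 kcal/mol reaction energy in electronic energy between the minima at the two ends of the path at B3LYP-D3(BJ)/def2-SVP in the gas phase. On the same geometries the more reliable ωB97M-V/def2-TZVP gives this step a reaction energy of -38.9 kcal/mol.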